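What stands on the reacting atoms, as drawn? The step is written as `Cl/[CH:2]=[CH:8]/[CH:9]=[CH2:4].CN(C)C(=O)C[CH:5]=[O:6]>>CN(C)C(=O)C[C@H:5]1[C@H:2](Cl)[CH:8]=[CH:9][CH2:4][O:6]1`. In the first molecule, C2 carries the chlorine and is double-bonded to C8; C8 is joined to C9, and C9 is double-bonded to C4, a methylene end. In the second molecule, C5 is the aldehyde carbon, double-bonded to O6, and one methylene group links C5 to the dimethylamide group.

As drawn, from left to right, this step is a hetero-Diels-Alder reaction of a diene with a heterodienophile.

What has to change? C2-C5 forms and C4-O6 forms, and the drawn product has a six-membered ring. C2-C8 drops to a single bond, C9-C4 drops to a single bond, C5-O6 drops to a single bond, and C8-C9 rises to a double bond. In the product, C2 carries the chlorine and C5 carries the side chain, on neighbouring ring atoms.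

Where does any energy for this step come from? The saddle point and the minima on both sides were optimised at B3LYP-D3(BJ)/def2-SVP, and each further level named here is a single point on those geometries. At the saddle point the reacting atoms form a ring of six atoms, and the shape is exo. Two questions remain open. How high is the barrier? And how far does that number differ from one level to the next?

The convention comes before any number: unless something else is named, an energy here is an electronic energy at B3LYP-D3(BJ)/def2-SVP in the gas phase and a barrier is counted from the separated molecules. The starting value is a 15.5 kcal/mol barrier in electronic energy above the separated molecules at B3LYP-D3(BJ)/def2-SVP in the gas phase. Take away the dispersion term and keep the basis set, and the calculation gives a 25.8 kcal/mol barrier in electronic energy above the separated molecules at B3LYP/def2-SVP//B3LYP-D3(BJ)/def2-SVP in the gas phase. Keep the dispersion term and exchange the basis set, and the same geometries yield a 15.5 kcal/mol barrier in electronic energy above the separated molecules at B3LYP-D3(BJ)/6-31G(d)//B3LYP-D3(BJ)/def2-SVP in the gas phase. A different functional on that same basis set brings an 18.2 kcal/mol barrier in electronic energy above the separated molecules at M06-2X/6-31G(d)//B3LYP-D3(BJ)/def2-SVP in the gas phase. One more level on those geometries, with its own functional and its own basis set, comes to a 25.1 kcal/mol barrier in electronic energy above the separated molecules at ωB97X-D/def2-TZVP//B3LYP-D3(BJ)/def2-SVP in the gas phase.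

Now the two sides of the drawn equation, in the same order of levels. The starting value here is a reaction energy that comes to -28.0 kcal/mol in electronic energy between the separate, relaxed molecules of the two sides at B3LYP-D3(BJ)/def2-SVP in the gas phase. Next comes a reaction energy that comes to -20.6 kcal/mol in electronic energy between the separate, relaxed molecules of the two sides at B3LYP/def2-SVP//B3LYP-D3(BJ)/def2-SVP in the gas phase. The exchanged basis set brings a reaction energy that comes to -27.5 kcal/mol in electronic energy between the separate, relaxed molecules of the two sides at B3LYP-D3(BJ)/6-31G(d)//B3LYP-D3(BJ)/def2-SVP in the gas phase. The different functional on that basis set yields a reaction energy that comes to -33.8 kcal/mol in electronic energy between the separate, relaxed molecules of the two sides at M06-2X/6-31G(d)//B3LYP-D3(BJ)/def2-SVP in the gas phase. The remaining level gives a reaction energy that comes to -26.3 kcal/mol in electronic energy between the separate, relaxed molecules of the two sides at ωB97X-D/def2-TZVP//B3LYP-D3(BJ)/def2-SVP in the gas phase.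

How large is each difference in the barrier, counted against the level of the geometry? For the dispersion term alone, at B3LYP-D3(BJ)/def2-SVP, in electronic energy, the D3(BJ) dispersion term lowers the barrier, counted from the separated molecules, by 10.3 kcal/mol. For the exchanged basis set, from B3LYP-D3(BJ)/def2-SVP to B3LYP-D3(BJ)/6-31G(d)//B3LYP-D3(BJ)/def2-SVP the barrier, counted from the separated molecules, moves by 0.0 kcal/mol: the two values count as about the same; both barriers are in electronic energy in the gas phase. The sceptic puts the same question to the next level: from B3LYP-D3(BJ)/def2-SVP to M06-2X/6-31G(d)//B3LYP-D3(BJ)/def2-SVP the barrier, counted from the separated molecules, rises by 2.7 kcal/mol; both barriers are in electronic energy in the gas phase. Finally, from B3LYP-D3(BJ)/def2-SVP to ωB97X-D/def2-TZVP//B3LYP-D3(BJ)/def2-SVP the barrier, counted from the separated molecules, rises by 9.6 kcal/mol; both barriers are in electronic energy in the gas phase.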